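`CC[C:7]#[N+:10][CH-:3][C:2]1=[C:9]([CH3:8])CCCC1>>CC/[CH:7]=[N:10]/[CH:3]=[C:2]1/CCCC[C:9]1=[CH2:8]`

`FC(F)(F)[C:7]#[N+:10][CH-:3][C:2]1=[C:9]([CH3:8])CCCC1>>FC(F)(F)/[CH:7]=[N:10]/[CH:3]=[C:2]1/CCCC[C:9]1=[CH2:8]`

As drawn, from left to right, either reaction is a [1,6] shift of hydrogen from a methyl group, cis to the dipole on the far carbon of the vinyl group, to the nitrile carbon of a C-vinyl nitrile ylide, giving a 2-azatriene.

A single group separates the two structures: the substituent on C7 is an ethyl group in the ethyl member and a trifluoromethyl group in the trifluoromethyl member. This group is bonded directly to C7, the atom at which H8-C7 forms. Everything else in the two reactants is drawn alike. Each contains a six-membered carbon ring. In each reactant, C7 is triply bonded to N10, which bears the positive formal charge, and N10 is bonded to C3, which bears the negative formal charge and one hydrogen. C3 is attached to the ring carbon C2, and C2 is double-bonded to the neighbouring ring carbon C9, which carries the methyl carbon C8. In both reactions H8-C7 forms and H8-C8 breaks, so H8 ends on the nitrile carbon. In the drawn products, C8-C9 and C2-C3 have each risen to a double bond, while C9-C2 has dropped to a single bond and C7-N10 to a double bond. Each product is an uncharged azatriene, with C8 as a methylene end on C9 and with C7, bearing H8 and the varied group, double-bonded to N10.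

Every barrier below is an electronic energy at B3LYP-D3(BJ)/def2-SVP; two barriers that lie 1.0 kcal/mol or less apart count as too close to call; both members' barriers are counted from the reactant at its lowest located minimum; the energies in both media rest on the geometries optimised in the gas phase.

For the ethyl member the barrier in the gas phase is 13.9 kcal/mol, for the trifluoromethyl member it is 14.8 kcal/mol; the gap, 0.9 kcal/mol, is too close to call.

The barriers in a conductor-like polarizable continuum model of acetonitrile are 15.0 kcal/mol for the ethyl member and 16.7 kcal/mol for the trifluoromethyl member: the ethyl member has the lower barrier, by 1.7 kcal/mol.

With the change of medium the ethyl member's barrier moves by +1.1 kcal/mol and the trifluoromethyl member's by +1.9 kcal/mol; with its sign, as the trifluoromethyl member's barrier less the ethyl member's, the gap reads +0.9 kcal/mol and then +1.7 kcal/mol: a move of 0.8 kcal/mol.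

Taking the counted pairs of the class together, 123 pairs of 113 reactions, a barrier's move has a median size of 1.1 kcal/mol, a gap's move one of 0.2 kcal/mol, and eight of ten gaps move by no more than 0.6 kcal/mol; the order that is called in the gas phase, in 40 pairs, stands in the conductor-like model of acetonitrile in 33, is turned round in none and is too close to call in 7; this pair is one of those counted.

With a further pair of the class in view, the estimate of the gap in the conductor-like model of acetonitrile is the gap in the gas phase, to within 0.6 kcal/mol in eight cases of ten; a barrier by itself moves by 1.1 kcal/mol in the median, at least twice as far as a gap (0.2 kcal/mol); how true the continuum model is lies outside these numbers.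

Here the gap moves by 0.8 kcal/mol, which is beyond the allowance of 0.6 kcal/mol; in the gas phase the two are too close to call; in the conductor-like model of acetonitrile the ethyl member has the lower barrier.

How often such an estimate holds was counted on some computed cases of the class; for further cases it may hold less often.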